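In `COC(=O)C[N:2]=[N+:1]=[N-:7].C[C:6](CO)=[CH2:5]>>COC(=O)C[N:2]1[N:1]=[N:7][C@:6](C)(CO)[CH2:5]1`, N2 of the azide carries a methylene group that leads on to the ester group, and N7 stands at the free end of the azide, with N1 between them. On the alkene, C6 carries a methyl group and a hydroxymethyl group, and C5 is a bare methylene end.

Which bonds change? N2-C5 forms and N7-C6 forms. C5-C6 drops to a single bond. N2-N1 drops to a single bond. The product `COC(=O)C[N:2]1[CH2:5][C@@:6](C)(CO)[N:7]=[N:1]1` has a ring of five atoms, and C6 in it is a quaternary carbon bearing the methyl group, the hydroxymethyl group, N7 and C5. As drawn, from left to right, this step is a 1,3-dipolar cycloaddition of an azide to an alkene.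

How high should the climb be? The forecaster reasoned that the ester group stood too far from the azide ends to act on them. It reasoned that neither partner was activated and that the orbital interaction should be weak. Building the quaternary centre at C6 was thought to add to the barrier. And how much energy should the step release? The forecaster expected an exothermic step, with two pi bonds traded for two sigma bonds and a ring closed.

What number does the calculation attach to the climb? Here the level is ωB97M-V/def2-TZVP//B3LYP-D3(BJ)/def2-SVP in the gas phase, energies are told in electronic energy and a barrier is measured from the separated molecules, save where something else is named. At the saddle point the reacting atoms form a ring of five atoms. The step faces a barrier that comes to 19.0 kcal/mol in electronic energy above the separated molecules at ωB97M-V/def2-TZVP//B3LYP-D3(BJ)/def2-SVP in the gas phase. The blind forecast of 26.0 kcal/mol for the barrier in electronic energy above the separated molecules at ωB97M-V/def2-TZVP//B3LYP-D3(BJ)/def2-SVP in the gas phase proved 7.0 kcal/mol too high.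

Does that value stay put when the energy is taken at other levels on the same structures? Keeping the structures of the saddle point and of the minima on both sides as B3LYP-D3(BJ)/def2-SVP gave them, the barrier in electronic energy above the separated molecules in the gas phase is 10.9 kcal/mol at B3LYP-D3(BJ)/def2-SVP, 15.6 kcal/mol at M06-2X/6-31G(d), 21.8 kcal/mol at M06-2X/def2-TZVP, 21.1 kcal/mol at ωB97X-D/def2-TZVP and 19.0 kcal/mol at ωB97M-V/def2-TZVP. Three of these levels can also be set against the level of the geometries. Set against B3LYP-D3(BJ)/def2-SVP, M06-2X/6-31G(d)//B3LYP-D3(BJ)/def2-SVP raises the barrier, counted from the separated molecules, by 4.7 kcal/mol; both barriers are in electronic energy in the gas phase. Set against B3LYP-D3(BJ)/def2-SVP, M06-2X/def2-TZVP//B3LYP-D3(BJ)/def2-SVP raises the barrier, counted from the separated molecules, by 10.9 kcal/mol; both barriers are in electronic energy in the gas phase. Set against B3LYP-D3(BJ)/def2-SVP, ωB97X-D/def2-TZVP//B3LYP-D3(BJ)/def2-SVP raises the barrier, counted from the separated molecules, by 10.2 kcal/mol; both barriers are in electronic energy in the gas phase.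

And with a solvent around the molecules, at the level of the geometries? One solvent comes with two models. At B3LYP-D3(BJ)/def2-SVP, in electronic energy, a conductor-like polarizable continuum model of acetonitrile in place of the gas phase raises the barrier, counted from the separated molecules, by 2.7 kcal/mol, and at B3LYP-D3(BJ)/def2-SVP, in electronic energy, the SMD (solvation model based on density) continuum model of acetonitrile in place of the gas phase raises the barrier, counted from the separated molecules, by 1.5 kcal/mol. The other solvent gives the remaining pair. At B3LYP-D3(BJ)/def2-SVP, in electronic energy, a conductor-like polarizable continuum model of toluene in place of the gas phase raises the barrier, counted from the separated molecules, by 1.5 kcal/mol, while at B3LYP-D3(BJ)/def2-SVP, in electronic energy, the SMD (solvation model based on density) continuum model of toluene in place of the gas phase moves the barrier, counted from the separated molecules, by 0.0 kcal/mol: the two values count as about the same.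

Where does the step lead once the ring has closed? The path has a reaction energy of -30.1 kcal/mol in electronic energy between the minima at the two ends of the path at ωB97M-V/def2-TZVP//B3LYP-D3(BJ)/def2-SVP in the gas phase. The level of the geometries gives a reaction energy of -24.0 kcal/mol in electronic energy between the minima at the two ends of the path at B3LYP-D3(BJ)/def2-SVP in the gas phase. The separate molecules show a reaction energy of -36.9 kcal/mol in electronic energy between the separate, relaxed molecules of the two sides at ωB97M-V/def2-TZVP//B3LYP-D3(BJ)/def2-SVP in the gas phase. The blind forecast of -20.0 kcal/mol for the reaction energy in electronic energy between the separate, relaxed molecules of the two sides at ωB97M-V/def2-TZVP//B3LYP-D3(BJ)/def2-SVP in the gas phase proved 16.9 kcal/mol too high.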